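`[CH2:7]=[NH+:2][CH2-:6].CC(=O)O[CH:4]=[CH2:9]`

At the reacting atoms, as drawn: C4 carries the acetoxy group and one hydrogen, C9 next to it is a methylene end, and C6 and C7 are methylene carbons on either side of N2, which holds one hydrogen. The reaction as drawn: `[CH2:7]=[NH+:2][CH2-:6].CC(=O)O[CH:4]=[CH2:9]>>CC(=O)O[C@H:4]1[CH2:6][NH:2][CH2:7][CH2:9]1`. As drawn, from left to right, this step is a 1,3-dipolar cycloaddition of an azomethine ylide to an alkene. On the left, `[CH2:7]=[NH+:2][CH2-:6]` is a three-atom chain: C7 is double-bonded to N2, N2 bears the positive formal charge, and C6, singly bonded to N2, bears the negative one. The alkene `CC(=O)O[CH:4]=[CH2:9]` has its double bond between C4 and C9. On the right, `CC(=O)O[C@H:4]1[CH2:6][NH:2][CH2:7][CH2:9]1` is one neutral molecule, a saturated five-membered ring of C4, C6, N2, C7 and C9, with C4 drawn as a stereocentre. Two bonds form: C7-C9 and C6-C4 are new. C7-N2 drops to a single bond, and C9-C4 drops to a single bond. Reaction energies are differences between the separate, relaxed molecules of the two sides; one set of geometries, optimised at B3LYP-D3(BJ)/def2-SVP, serves both levels; the comparison is of electronic energies in the gas phase. For this step the calculation gives a reaction energy of -71.8 kcal/mol at M06-2X/def2-TZVP and of -75.3 kcal/mol at ωB97M-V/def2-TZVP; the shift is -3.5 kcal/mol. For this class (449 counted steps), the median shift is -4.5 kcal/mol and eight of ten fall between -5.3 kcal/mol and -3.6 kcal/mol; this step, one of those counted, lies over that span. For a further step in this class, take 4.5 kcal/mol off its reaction energy at M06-2X/def2-TZVP to estimate the one at ωB97M-V/def2-TZVP, usually to within 0.9 kcal/mol (how far that span reaches from its median); the margin tells how well the one level can stand in for the other in this class, not how accurate either is. For this step the rule yields -71.8 kcal/mol less 4.5 kcal/mol, that is -76.3 kcal/mol; the value computed at ωB97M-V/def2-TZVP is -75.3 kcal/mol, a gap of 1.0 kcal/mol, outside the margin.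

How often such an estimate holds was counted on some computed cases of the class; for further cases it may hold less often.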